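Which bonds have to be made and which broken in `C/[N:3]=[C:4](\C)[CH-:2][N+:8]#[C:7]c1cccc(F)c1>>C[n:3]1[c:4](C)[cH:2][n:8][c:7]1-c1cccc(F)c1`? Reading the labels, C7-N3 has to form, and no bond has to break. N3 is joined to C4, C4 to C2, C2 to N8 and N8 to C7, so the new bond closes a ring. As drawn, from left to right, this step is a ring closure of a C-imidoyl nitrile ylide to an imidazole. With the ring on the right written in localised bonds, C2-C4 rises to a double bond and C4-N3 drops to a single bond. C7-N8 is drawn as a triple bond on the left and stands in the ring on the right.

That much is bookkeeping, and it leaves the energy open. How high is the barrier of this step? Is "the barrier" one number at all? Which kind of energy is meant, and from which zero is it counted? A value means nothing until those questions have answers.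

What follows is electronic energy at ωB97M-V/def2-TZVP on geometries from B3LYP-D3(BJ)/def2-SVP in the gas phase wherever nothing else is named, with each barrier counted from the reactant at its lowest located minimum. On that footing the step has a barrier in electronic energy above the reactant at its lowest located minimum at ωB97M-V/def2-TZVP//B3LYP-D3(BJ)/def2-SVP in the gas phase that comes to 2.2 kcal/mol. That count leaves out vibration, so what does vibration do to it? Zero-point energy is the vibrational energy that a molecule keeps even in its lowest vibrational state. With that term counted, the calculation arrives at a barrier in electronic energy with zero-point energy above the reactant at its lowest located minimum at ωB97M-V/def2-TZVP//B3LYP-D3(BJ)/def2-SVP in the gas phase that comes to 1.9 kcal/mol.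

Enthalpy is the next term to test, and the step shows a barrier in enthalpy above the reactant at its lowest located minimum at ωB97M-V/def2-TZVP//B3LYP-D3(BJ)/def2-SVP in the gas phase that comes to 1.4 kcal/mol. Does the move between these two kinds of energy look alike at the level that made the geometries? Going from electronic energy to enthalpy at B3LYP-D3(BJ)/def2-SVP in the gas phase moves the barrier, counted from the reactant at its lowest located minimum, by 0.8 kcal/mol, which counts as about the same.

Free energy needs two further decisions: how the low modes are treated, and which standard state applies. Taking every mode as harmonic, the computed step has a barrier in free energy (harmonic, 1 atm) above the reactant at its lowest located minimum at ωB97M-V/def2-TZVP//B3LYP-D3(BJ)/def2-SVP in the gas phase that comes to 2.5 kcal/mol. Switching the standard state gives a barrier in free energy (harmonic, 1 M) above the reactant at its lowest located minimum at ωB97M-V/def2-TZVP//B3LYP-D3(BJ)/def2-SVP in the gas phase that comes to 2.5 kcal/mol. Treating the low modes by Grimme's scheme yields a barrier in free energy (low modes after Grimme, 1 atm) above the reactant at its lowest located minimum at ωB97M-V/def2-TZVP//B3LYP-D3(BJ)/def2-SVP in the gas phase that comes to 2.3 kcal/mol. The other standard state then yields a barrier in free energy (low modes after Grimme, 1 M) above the reactant at its lowest located minimum at ωB97M-V/def2-TZVP//B3LYP-D3(BJ)/def2-SVP in the gas phase that comes to 2.3 kcal/mol.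

One question remains: where does the count begin? Taken from a starting point of its own, the step has a barrier in electronic energy above the minimum at the reactant end of the path at ωB97M-V/def2-TZVP//B3LYP-D3(BJ)/def2-SVP in the gas phase that comes to 2.2 kcal/mol.

And where does the step lead? The geometry level finds a -60.8 kcal/mol reaction energy in electronic energy between the minima at the two ends of the path at B3LYP-D3(BJ)/def2-SVP in the gas phase. The path ends with a -67.5 kcal/mol reaction energy in electronic energy between the minima at the two ends of the path at ωB97M-V/def2-TZVP//B3LYP-D3(BJ)/def2-SVP in the gas phase.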